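`C[C@@H:9]1[CH:4]=[C:5](c2ccc(Br)cc2)[CH2:7][C:6]1=[O:2]`

Reading this as a synthetic chemist, I look first at the one spot that changes: the group on C5 of a five-membered ring ketone. Seven groups are tried there: 4-bromophenyl, methyl, 4-nitrophenyl, chloro, bromo, trifluoromethyl and tert-butyl. The 4-bromophenyl member is drawn as `C[C@@H:9]1[CH:4]=[C:5](c2ccc(Br)cc2)[CH2:7][C:6]1=[O:2]`, the methyl member as `CC1=C[C@H](C)C(=O)C1`.

The rest of the molecule stays the same from member to member. The ring holds five atoms: the carbonyl carbon C6, the methylene carbon C7, the alkene carbons C5 and C4, and C9, which carries a methyl group and a hydrogen. The carbonyl carbon sits between C9 and C7, and the reaction pulls it out of the ring with its oxygen. The whole change for the 4-bromophenyl member is `C[C@@H:9]1[CH:4]=[C:5](c2ccc(Br)cc2)[CH2:7][C:6]1=[O:2]>>C/[CH:9]=[CH:4]/[C:5](c1ccc(Br)cc1)=[CH2:7].[C-:6]#[O+:2]`.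

Two bonds break, C9-C6 and C7-C6, and carbon monoxide leaves. The ring is gone, and an open chain remains. C9-C4 rises to a double bond, C5-C7 rises to a double bond, C6-O2 rises to a triple bond, and C4-C5 drops to a single bond. The diene from the 4-bromophenyl member is `[CH2:7]=[C:5](/[CH:4]=[CH:9]/C)c1ccc(Br)cc1`. In every diene of the series, C7 is a methylene end, C5 holds the varied group, and the methyl group stands on C9.

Where does the varied group sit relative to all this? C5 keeps its bond to the group throughout. C5 is joined directly to C7, one of the two carbons that let go of C6. On the other side C5 is joined to C4, and C4 to C9, the second carbon that lets go. The group therefore stands on the chain of atoms that rearranges, yet it touches neither breaking bond.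

As drawn, the seven fall into three lots. The 4-bromophenyl and 4-nitrophenyl members put a benzene ring on C5, with bromine or a nitro group opposite the link to the ring; the second of these is `C[C@H:9]1[CH:4]=[C:5](c2ccc([N+](=O)[O-])cc2)[CH2:7][C:6]1=[O:2]`. The chloro and bromo members put a halogen atom straight on C5, as in `C[C@@H:9]1[CH:4]=[C:5](Cl)[CH2:7][C:6]1=[O:2]` and `C[C@@H:9]1[CH:4]=[C:5](Br)[CH2:7][C:6]1=[O:2]`. The methyl, trifluoromethyl and tert-butyl members put a single carbon on C5, and that carbon carries three hydrogens, three fluorines or three methyl groups; the last two are `C[C@@H]1C=C(C(F)(F)F)CC1=O` and `C[C@@H]1C=C(C(C)(C)C)CC1=O`.

That leaves three questions. How high is the climb for losing carbon monoxide? Does the group on C5 move it? And which other quantity changes from member to member along with it?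

One convention for the energies to come: unless something else is named, an energy here is an electronic energy at ωB97M-V/def2-TZVP on geometries from B3LYP-D3(BJ)/def2-SVP in the gas phase, and a barrier is counted from the reactant at its lowest located minimum.

Take the 4-bromophenyl and methyl groups first: the barrier in electronic energy above the reactant at its lowest located minimum at ωB97M-V/def2-TZVP//B3LYP-D3(BJ)/def2-SVP in the gas phase for the 4-bromophenyl member, 54.8 kcal/mol, and that for the methyl member, 55.6 kcal/mol, are about the same. Now the other benzene ring beside the first halogen: the barrier in electronic energy above the reactant at its lowest located minimum at ωB97M-V/def2-TZVP//B3LYP-D3(BJ)/def2-SVP in the gas phase for the 4-nitrophenyl member, 54.5 kcal/mol, and that for the chloro member, 54.3 kcal/mol, are about the same. For the second halogen the calculation has a barrier of 54.2 kcal/mol in electronic energy above the reactant at its lowest located minimum at ωB97M-V/def2-TZVP//B3LYP-D3(BJ)/def2-SVP in the gas phase for the bromo member. Two carbon groups remain, and the barrier in electronic energy above the reactant at its lowest located minimum at ωB97M-V/def2-TZVP//B3LYP-D3(BJ)/def2-SVP in the gas phase for the tert-butyl member, 56.5 kcal/mol, is higher than that for the trifluoromethyl member, 54.0 kcal/mol. Over all seven groups the barriers cover a range of 2.5 kcal/mol between the lowest and the highest value of the barrier in electronic energy above the reactant at its lowest located minimum at ωB97M-V/def2-TZVP//B3LYP-D3(BJ)/def2-SVP in the gas phase in the series.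

Next comes the saddle point itself, and a note on wording belongs here: by bond order is meant the Wiberg bond order in the IAO basis, by charge the IAO charge, at B3LYP-D3(BJ)/def2-SVP. As for its place on the path, the transition state is central in all seven members.

How far have the two breaking bonds come? For the halogen pair, on average the two breaking bonds stand at 57% of their change in bond order at the transition state of the chloro member, and on average the two breaking bonds stand at 57% of their change in bond order at the transition state of the bromo member. Among the carbon groups, on average the two breaking bonds stand at 59% of their change in bond order at the transition state of the trifluoromethyl member, and on average the two breaking bonds stand at 58% of their change in bond order at the transition state of the tert-butyl member.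

Does one of the two bonds run ahead of the other? C9-C6 and C7-C6 are about equally far along at the transition state of the tert-butyl member, and at the transition state of the methyl member, C9-C6 and C7-C6 are about equally far along. At the transition state of the chloro member, C9-C6 and C7-C6 are about equally far along, and C9-C6 and C7-C6 are about equally far along at the transition state of the bromo member.

How evenly do the bonds change across the whole reaction? With a benzene ring on C5, the optimised structures have a synchronicity of 0.92 at the transition state of the 4-nitrophenyl member and a synchronicity of 0.93 at the transition state of the 4-bromophenyl member. With a halogen on C5, they have a synchronicity of 0.98 at the transition state of the chloro member and a synchronicity of 0.98 at the transition state of the bromo member. The three carbon groups give a synchronicity of 0.97 at the transition state of the methyl member, a synchronicity of 0.95 at the transition state of the trifluoromethyl member and a synchronicity of 0.97 at the transition state of the tert-butyl member.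

The bond beside the group comes next, as C7 is the carbon joined to C5. How long is C7-C6 at the saddle point? In rising order of the length of C7-C6 at the transition state: the 4-bromophenyl member, 2.05 Å, and the 4-nitrophenyl member, 2.05 Å, about the same; the tert-butyl member, 2.09 Å, and the trifluoromethyl member, 2.09 Å, and the bromo member, 2.10 Å, and the chloro member, 2.10 Å, and the methyl member, 2.10 Å, about the same.

What charge does the departing carbon carry? On the three carbon groups, the calculation has a charge of 0.20 e on C6 at the transition state of the methyl member, a charge of 0.21 e on C6 at the transition state of the trifluoromethyl member and a charge of 0.19 e on C6 at the transition state of the tert-butyl member.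

The last quantity is the overall cost, with the ketone on one side and the diene plus carbon monoxide on the other. In rising order of the reaction energy in electronic energy between the separate, relaxed molecules of the two sides at ωB97M-V/def2-TZVP//B3LYP-D3(BJ)/def2-SVP in the gas phase: the chloro member, 22.4 kcal/mol, and the bromo member, 22.6 kcal/mol, about the same; the methyl member, 23.7 kcal/mol, and the trifluoromethyl member, 24.2 kcal/mol, and the 4-nitrophenyl member, 24.4 kcal/mol, and the 4-bromophenyl member, 24.7 kcal/mol, about the same; the tert-butyl member, 27.2 kcal/mol.

Does the reaction energy go along with the barrier here?

Among the seven members, in every pair that differs in both, the lower barrier in electronic energy above the reactant at its lowest located minimum at ωB97M-V/def2-TZVP//B3LYP-D3(BJ)/def2-SVP in the gas phase goes with the lower reaction energy between the separate, relaxed molecules of the two sides; in two further pairs the barrier differs though the reaction energy does not.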